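`C/[CH:9]=[CH:6]/[CH2:4][O:1]/[CH:8]=[CH:3]/C1CC1>>C[C@@H:9]([CH:6]=[CH2:4])[C@@H:3](C1CC1)[CH:8]=[O:1]`

`CC(=O)N/[CH:3]=[CH:8]/[O:1][CH2:4]/[CH:6]=[CH:9]/C>>CC(=O)N[C@@H:3]([C@H:9](C)[CH:6]=[CH2:4])[CH:8]=[O:1]`

The pair shown is made of two reactions of a single class: from left to right as drawn, a Claisen-type [3,3]-sigmatropic rearrangement of an allyl vinyl or allyl aryl ether, sulfide or amine each time.

Both reactions share one chain of atoms on the left-hand side: a methyl group on C9, a double bond between C9 and C6, C6 joined to the methylene carbon C4, C4 joined to the oxygen O1, O1 joined to C8, and a double bond between C8 and C3. On the right-hand side of both stands an aldehyde, with C8 as its carbon and O1 as its oxygen, and a vinyl end made of C6 and C4 sits on C9. Each right-hand side has the new bond C3-C9, and O1-C4 is gone. C8-O1 rises to a double bond, C4-C6 rises to a double bond, C3-C8 drops to a single bond and C6-C9 drops to a single bond. The one group that is changed sits on C3: the cyclopropyl member has a cyclopropyl group there, joined through a ring carbon, and the acetamido member has an acetamido group, joined through its nitrogen. On the left-hand side the group stands directly on an atom whose bonds change, the C3 end of the double bond to C8. On the right-hand side it stands on that same C3, now singly bonded to both C8 and C9, right beside the aldehyde carbon.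

Gas phase and electronic energy are common to the four reaction energies; the same structures, those optimised at B3LYP-D3(BJ)/def2-SVP, are used at both levels; which member has the lower, that is the more negative, reaction energy is said only for differences above 1.0 kcal/mol; either member's reaction energy is a difference between the reactant and the product, each at its lowest located minimum: right-hand side less left-hand side.

The reaction energies at M06-2X/def2-TZVP are -14.0 kcal/mol (the cyclopropyl member) and -15.1 kcal/mol (the acetamido member); the two differ by 1.1 kcal/mol, with the acetamido member the lower.

The cyclopropyl member has a reaction energy of -16.7 kcal/mol at ωB97M-V/def2-TZVP, the acetamido member one of -18.8 kcal/mol; the difference comes to 2.1 kcal/mol, and the lower value belongs to the acetamido member.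

Subtracting the cyclopropyl member's reaction energy from the acetamido member's gives the energy of a formal exchange: the acetamido member's reaction forwards, the cyclopropyl member's backwards.

Putting ωB97M-V/def2-TZVP in place of M06-2X/def2-TZVP shifts the cyclopropyl member's reaction energy by -2.7 kcal/mol and the acetamido member's by -3.7 kcal/mol; the difference between the two changes by 1.0 kcal/mol, from -1.1 kcal/mol to -2.1 kcal/mol.

Within the class (1,459 counted pairs from 1,490 reactions), a reaction energy shifts by 2.6 kcal/mol in the median, a difference by 0.3 kcal/mol (sizes only); eight in ten differences change by 0.5 kcal/mol at most; of 1,037 pairs with a lower member at M06-2X/def2-TZVP, that member is still the lower at ωB97M-V/def2-TZVP in 982, the other one in none, and the call is too close in 55; this pair is part of that count.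

If a further pair from the class is to be judged, take the difference as it stands at M06-2X/def2-TZVP and use that value at ωB97M-V/def2-TZVP: eight pairs out of ten stay within 0.5 kcal/mol; the ranking is kept in 982 of 1,037 ranked pairs; the 0.3 kcal/mol of a difference compares with 2.6 kcal/mol for a reaction energy on its own: at least double; the accuracy of either level is not what these counts test.

The rule, applied to this pair, misses by 1.0 kcal/mol, outside the 0.5 kcal/mol allowed; the acetamido member stays the lower member, at M06-2X/def2-TZVP and at ωB97M-V/def2-TZVP.

How often such an estimate holds was counted on some computed cases of the class; for further cases it may hold less often.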